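The problem: the reactant `[H]/N=C(/N)CC(C)N` falls apart into `C=CC` and `N=C(N)N`, written with labels as `[H]/N=[C:2](/N)[CH2:3][CH:7](C)[NH2:9]>>C[CH:7]=[CH2:3].N=[C:2](N)[NH2:9]`. How high is the barrier of this step, and what is its reaction energy? On the convention for the answer: barriers are counted from the reactant as the data set optimised it on its own; unless something else is named they are given in electronic energy, in the gas phase, at B3LYP-D3/TZVP. The saddle point and the energies, at B3LYP-D3/TZVP, come from the RGD1 data set, which assigned the saddle point to this reaction with a trained classifier and reports no path followed from it at a DFT level; ours, on the data set's geometries, are the bond orders and charges, at B3LYP-D3(BJ)/def2-SVP.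

The solution begins with the drawn structures. In the reactant, C2 is the amidine carbon and is bonded to the methylene carbon C3. C3 is bonded to C7, and C7 carries a methyl group and the amino nitrogen N9. In the products, N9 sits on C2 as the third nitrogen of that carbon, and C3 and C7 are the two ends of a carbon-carbon double bond. So C2-N9 forms, C3-C2 breaks and C7-N9 breaks, and C7-C3 rises to a double bond. No hydrogen changes its place. The four reacting atoms C2, C3, C7 and N9 form a ring of four atoms at the transition state.

What would one expect of such a saddle point from the structures alone? The forecaster reasoned that a four-centre rearrangement of this kind is electronically disfavoured and should cost a good deal of energy. It reasoned that the two nitrogen groups on the amidine carbon would stabilise positive character there as the old carbon-carbon bond loosens, and that the methyl group would do the same at the other carbon. The forecaster concluded that these helpers should bring the barrier down from the worst case. The forecaster argued that the nitrogen is tethered across only two carbons, so that both breaking bonds would have to be stretched considerably for the new bond to form. It thought that the carbon-nitrogen bond would be stretched somewhat less than the carbon-carbon bond, because the nitrogen should stay close to both carbons.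

Now the geometry of the four-membered ring. The calculation gives 1.55 Å for C2-N9 and 2.14 Å for C3-C2 and 1.78 Å for C7-N9 at the transition state. On the breaking carbon-carbon bond: the forecast of 2.10 Å for C3-C2 was 0.04 Å too short, which counts as a hit. On the breaking carbon-nitrogen bond: the forecast of 1.95 Å for C7-N9 was 0.17 Å too long.

How far has each bond changed at the saddle point? A word on terms: by bond order is meant the Wiberg bond order in the IAO basis, by charge the IAO charge, at B3LYP-D3(BJ)/def2-SVP on the data set's geometries. For the new bond the calculation gives a C2-N9 bond order of 0.82 at the transition state, and for the alkene bond in the making a C7-C3 bond order of 1.23. On the two breaking bonds: the bond order of C3-C2 at the transition state, 0.36, is smaller than that of C7-N9, 0.59. As shares of the change between reactant and product: C2-N9 has made 74% of its change in bond order at the transition state, C3-C2 has made 63% of its change in bond order, and C7-N9 has made 41% of its change in bond order. On the two bonds to the nitrogen: at the transition state, C7-N9 is less advanced than C2-N9. On the position of the saddle point as a whole: this is a central transition state.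

Where does the charge sit in the ring? The calculation puts a charge of 0.35 e on C2 at the transition state and a charge of -0.51 e on C3.

That leaves the energies. For the forward step the calculation gives a barrier of 78.2 kcal/mol in electronic energy at B3LYP-D3/TZVP in the gas phase (above the reactant as the data set optimised it on its own). On the height of the barrier: the blind forecast of 50.0 kcal/mol for the barrier in electronic energy at B3LYP-D3/TZVP in the gas phase (above the reactant as the data set optimised it on its own) was 28.2 kcal/mol too low. The two sides differ by a reaction energy in electronic energy at B3LYP-D3/TZVP in the gas phase (between the molecules of the two sides, each as the data set optimised it on its own) that comes to 14.5 kcal/mol. For the way back, propene and guanidine face a 63.7 kcal/mol reverse barrier in electronic energy at B3LYP-D3/TZVP in the gas phase (above the separate products, each as the data set optimised it on its own).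

In short: a barrier of 78.2 kcal/mol in electronic energy at B3LYP-D3/TZVP in the gas phase (above the reactant as the data set optimised it on its own); a reaction energy of 14.5 kcal/mol in electronic energy at B3LYP-D3/TZVP in the gas phase (between the molecules of the two sides, each as the data set optimised it on its own).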